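Look at the reaction as drawn: `[CH:3]#[N+:2][NH-:9].CN(C)C(=O)[CH:5]=[CH2:4]>>CN(C)C(=O)[C@@H:5]1[NH:9][N:2]=[CH:3][CH2:4]1`. What sits at the reacting atoms? Start with the left-hand molecule, `[CH:3]#[N+:2][NH-:9]`: three heavy atoms in a chain, C3, N2 and N9, with one hydrogen on C3 and one on N9. C3 is tied to N2 by a triple bond, N2 carries a formal positive charge and N9 a formal negative charge. Now take the partner, `[CH2:4]=[CH:5]C(=O)N(C)C`. You see a carbon-carbon double bond between C4 and C5. C4 is a methylene end with two hydrogens. C5 bears one hydrogen and the carbonyl carbon of the dimethylamide group, and the two methyl groups stand on the amide nitrogen, outside the reacting atoms. As drawn, from left to right, this step is a 1,3-dipolar cycloaddition of a nitrile imine to an alkene.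

Which end joins which? Read the labels across the arrow. C3, the carbon end of the chain, meets C4, the methylene end, and C3-C4 forms. N9, the nitrogen end, meets C5, the carbon with the dimethylamide group, and N9-C5 forms. And the multiple bonds? C3-N2 drops from a triple to a double bond, and C4-C5 drops to a single bond. What do you find in the product, `CN(C)C(=O)[C@H:5]1[CH2:4][CH:3]=[N:2][NH:9]1`? The two formal charges are gone, and a ring of five atoms stands there, closed by the two new bonds. C3 bears its hydrogen and the double bond to N2, C4 is now a ring methylene, and N9 keeps its hydrogen. C5 bears N9, C4, one hydrogen and the dimethylamide group, with its configuration defined in the drawing.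

Electronic energies in the gas phase, barriers from the complex of the two partners; both levels on geometries from B3LYP-D3(BJ)/def2-SVP. The two molecules first bind to a complex that lies 7.3 kcal/mol below them at B3LYP/def2-SVP; from the separated molecules the saddle point stands at 4.7 kcal/mol: the barriers here count from the complex, where the climb starts. One caution: in a basis of this size each partner borrows the other's basis functions once the two are close, which lowers the complex and the transition state by a few kcal/mol against the separated molecules (basis-set superposition). At B3LYP/def2-SVP this step's barrier is 12.0 kcal/mol, at B3LYP-D3(BJ)/def2-SVP 8.4 kcal/mol: a move by -3.6 kcal/mol. That move has a median of -2.2 kcal/mol in its class (285 steps computed alike) and runs from -3.2 kcal/mol to -1.2 kcal/mol in eight of ten: this step lies under the lower end of that span. What to allow for on a next step of this class computed alike: 1.0 kcal/mol around the barrier at B3LYP/def2-SVP with the class's median added, as in eight of ten or more of these steps. On this step itself 12.0 kcal/mol with the median added gives 9.8 kcal/mol, 1.4 kcal/mol from the 8.4 kcal/mol at B3LYP-D3(BJ)/def2-SVP: outside that allowance; with nothing added the two barriers lie 3.6 kcal/mol apart; this step is one of the 285 steps counted.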